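`O=[N+]([O-])c1ccc([N:2]2[C:7](=O)[CH2:8][CH2:6]2)cc1>>O=[N+]([O-])c1ccc([N:2]=[C:7]=O)cc1.[CH2:8]=[CH2:6]`

`CC[N:2]1[CH2:6][CH2:8][C:7]1=O>>CC[N:2]=[C:7]=O.[CH2:6]=[CH2:8]`

Each of the two reactions drawn here, read from left to right, is a [2+2] cycloreversion of a beta-lactam to an alkene and an isocyanate.

The one change between the two structures is the group on N2. In the 4-nitrophenyl member, N2 carries a benzene ring with a nitro group para to N2; in the ethyl member, N2 carries a two-carbon chain. Each reactant holds a four-membered ring of one nitrogen and three carbons, with an oxygen doubly bonded to one of the carbons. Going round the ring from N2, we meet C7, which bears that oxygen, then the methylene C8, then the methylene C6, which closes back onto N2. Two ring bonds break in both members: C8-C7 and C6-N2. N2-C7 rises to a double bond, and C8-C6 rises to a double bond. The carbon-oxygen double bond on C7 stays in place. The changed group sits directly on N2, an atom that loses its bond to C6, and the bond from N2 to that group stays intact. The products are ethene, made of C6 and C8, and an isocyanate that keeps the group on N2: the one with the 4-nitrophenyl group from the 4-nitrophenyl member, the one with the ethyl group from the ethyl member.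

The barriers are given in electronic energy, all of them at B3LYP-D3(BJ)/def2-SVP; a gap is called only where it is larger than 1.0 kcal/mol; both members' barriers are counted from the reactant at its lowest located minimum; the energies in both media rest on the geometries optimised in the gas phase. For the 4-nitrophenyl member the barrier in the gas phase is 57.8 kcal/mol, for the ethyl member it is 58.6 kcal/mol: 0.8 kcal/mol apart, and so too close to call. In a conductor-like polarizable continuum model of toluene the calculation gives 57.9 kcal/mol for the 4-nitrophenyl member and 59.4 kcal/mol for the ethyl member; the gap is 1.5 kcal/mol, and the lower barrier is the 4-nitrophenyl member's. The change from the gas phase to the conductor-like model of toluene moves the 4-nitrophenyl member's barrier by +0.1 kcal/mol and the ethyl member's by +0.8 kcal/mol: the gap (the ethyl member's barrier less the 4-nitrophenyl member's) goes from +0.8 kcal/mol to +1.5 kcal/mol and so moves by 0.7 kcal/mol. For the 41 pairs counted in this class, which 32 reactions make up, barriers move by 0.4 kcal/mol in the median, gaps by 0.5 kcal/mol, each taken without its sign; in eight of ten pairs the gap moves by 0.7 kcal/mol at most; of the 12 pairs whose gap is called in the gas phase, the order in the conductor-like model of toluene is the same in 12, the reverse in none and too close to call in none; the class's count takes in this pair too. Should a further pair of this class come up, the gap in the conductor-like model of toluene is estimated as the gap in the gas phase, plus or minus 0.7 kcal/mol in eight cases of ten; a barrier by itself moves by 0.4 kcal/mol in the median, no further than a gap (0.5 kcal/mol); these numbers leave aside how near the continuum model comes to the truth. This pair's gap moves by 0.7 kcal/mol, within the allowance of 0.7 kcal/mol; in the gas phase the two are too close to call; in the conductor-like model of toluene the 4-nitrophenyl member has the lower barrier.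

How often such an estimate holds was counted on some computed cases of the class; for further cases it may hold less often.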